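`[CH:6]#[N+:3][S-:8].CN(c1ccccc1)[C:1]#[N:4]>>CN(c1ccccc1)[c:1]1[s:8][n:3][cH:6][n:4]1` is the phenyl member, `[CH:6]#[N+:3][S-:8].CC(C)N(C)[C:1]#[N:4]>>CC(C)N(C)[c:1]1[s:8][n:3][cH:6][n:4]1` the isopropyl member. Taken from left to right as drawn, each of the two reactions is a 1,3-dipolar cycloaddition of a nitrile sulfide to a cyano group.

Notes to self. Both reactions have the same nitrile sulfide on the left-hand side: C6 carries one hydrogen and is triple-bonded to N3, and N3, formally positive, carries S8, formally negative. Its partner in each case is a cyano group, C1 triple-bonded to N4, with C1 on an amine nitrogen that also bears a methyl group. The right-hand side of each reaction is one molecule with a five-membered ring, and the amine nitrogen stands on that ring as a substituent. The ring runs C1, S8, N3, C6, N4 and back to C1. Two bonds form: C6-N4 closes one end, S8-C1 the other. The triple bond C6-N3 is lost, and so is the triple bond N4-C1; each of these atom pairs stays joined inside the ring. The formal charges on N3 and S8 are gone as well. One group is changed: the phenyl member has a phenyl group on the amine nitrogen, the isopropyl member an isopropyl group. On both sides of the arrow that group sits on the amine nitrogen, which is bonded to C1. So the group stands one atom off C1, with the amine nitrogen between them.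

Reactants and products keep the structures optimised at B3LYP-D3(BJ)/def2-SVP, at whichever level their energy is computed; the reaction energies compared are electronic ones, for the gas phase; both reaction energies are defined alike: the difference between the separate, relaxed molecules of the two sides, with the left-hand side subtracted; which member has the lower, that is the more negative, reaction energy is said only for differences above 1.0 kcal/mol. At B3LYP-D3(BJ)/def2-SVP the phenyl member shows a reaction energy of -61.4 kcal/mol, the isopropyl member one of -63.0 kcal/mol; the two differ by 1.6 kcal/mol, with the isopropyl member the lower. At ωB97M-V/def2-TZVP, -65.5 kcal/mol is computed as the reaction energy of the phenyl member, -66.7 kcal/mol as that of the isopropyl member, so that the isopropyl member lies 1.2 kcal/mol lower. Subtracting the phenyl member's reaction energy from the isopropyl member's gives the energy of a formal exchange: the isopropyl member's reaction forwards, the phenyl member's backwards. The phenyl member's reaction energy shifts by -4.1 kcal/mol between B3LYP-D3(BJ)/def2-SVP and ωB97M-V/def2-TZVP; the isopropyl member's shifts by -3.7 kcal/mol; that takes the difference from -1.6 kcal/mol to -1.2 kcal/mol: a change of 0.4 kcal/mol. From 30 reactions of this class 40 pairs were formed and counted: a pair's difference changes by a median of 0.4 kcal/mol, against 4.3 kcal/mol for a reaction energy alone, both as sizes; in eight pairs out of ten the change is 2.1 kcal/mol or less; of 32 pairs with a lower member at B3LYP-D3(BJ)/def2-SVP, that member is still the lower at ωB97M-V/def2-TZVP in 31, the other one in none, and the call is too close in 1; the pairs counted for the class include this pair. In the case of one more pair from this class, take the difference at ωB97M-V/def2-TZVP to be its value at B3LYP-D3(BJ)/def2-SVP: within 2.1 kcal/mol of that value eight times out of ten; of the 32 ranked pairs the ranking survives in 31; one reaction energy alone shifts by 4.3 kcal/mol in the median, at least double the 0.4 kcal/mol of a difference; the accuracy of either level is not what these counts test. For this pair the rule is off by 0.4 kcal/mol, a miss within the 2.1 kcal/mol that covers eight pairs in ten; the isopropyl member stays the lower member, at B3LYP-D3(BJ)/def2-SVP and at ωB97M-V/def2-TZVP.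

How often such an estimate holds was counted on some computed cases of the class; for further cases it may hold less often.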